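Let us start from what is drawn. We have a bare fluoride, `[F-:1]`, and a secondary chloride, `C[CH:9]([CH3:3])[Cl:2]`. C9 carries the chlorine Cl2, one hydrogen and two methyl groups. One of those methyl carbons is C3, and one of its hydrogens is H3.

The anion has two places to go. On the substitution path, `[F-:1].C[CH:9](C)[Cl:2]>>C[CH:9](C)[F:1].[Cl-:2]`, F1-C9 forms and C9-Cl2 breaks. On the anti elimination path, `[F-:1].C[C@@H:9]([CH3:3])[Cl:2]>>[FH:1].C[CH:9]=[CH2:3].[Cl-:2]`, F1-H3 forms, H3-C3 breaks and C9-Cl2 breaks, and we end with propene, hydrogen fluoride and chloride.

What would one say from the structures alone? A forecaster who saw no number reasoned that the two methyl groups on C9 would stand in the way of an approach opposite the chlorine. It thought that fluoride should act as a poor nucleophile toward carbon and as a good base. The forecaster argued that H3 would be the more open target, and that the forming bond to hydrogen should help the saddle point of the elimination. It reasoned that the alkyl groups would support the developing double bond, and, mistakenly, that the spread of charge should soften the penalty from the medium; in a polar medium, spreading the charge weakens solvation and adds to that penalty. The forecaster expected that the anti elimination would have the lower barrier, by a gap of a few units.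

Before any energy goes on the board, the convention: the level is ωB97M-V/def2-TZVP//B3LYP-D3(BJ)/ma-def2-SVP (with p functions on hydrogen) in a conductor-like polarizable continuum model of acetonitrile and the energies are given in electronic energy, unless something else is named; a barrier is counted from the separated molecules; the geometries were optimised in that medium too. On the question of which barrier lies below, the blind forecast that the anti elimination path would have the lower barrier does not hold: the barrier in electronic energy above the separated molecules at ωB97M-V/def2-TZVP//B3LYP-D3(BJ)/ma-def2-SVP (with p functions on hydrogen) in a conductor-like polarizable continuum model of acetonitrile on the substitution at a secondary carbon path, 12.2 kcal/mol, is lower than that on the anti elimination path, 13.9 kcal/mol. For the size of the gap, the blind forecast of 3.0 kcal/mol for the gap by which the anti elimination path would lie below the other, both barriers taken in electronic energy above the separated molecules at ωB97M-V/def2-TZVP//B3LYP-D3(BJ)/ma-def2-SVP (with p functions on hydrogen) in a conductor-like polarizable continuum model of acetonitrile, came out 4.7 kcal/mol too large.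

Now we walk each path to its saddle point. The optimised structure for substitution shows F1-C9 at 2.23 Å and C9-Cl2 at 2.45 Å at the transition state of the substitution at a secondary carbon path. For how far each bond has come we need a yardstick: the bond orders are of Wiberg's kind, in the IAO basis, at B3LYP-D3(BJ)/ma-def2-SVP (with p functions on hydrogen). By that yardstick F1-C9 stands at 22% of its change in bond order at the transition state of the substitution at a secondary carbon path, while C9-Cl2 stands at 56% of its change in bond order. At the transition state of the substitution at a secondary carbon path, C9-Cl2 is further along than F1-C9, and the transition state of the substitution at a secondary carbon path is early.

We turn to the elimination. Its saddle point has F1-H3 at 1.35 Å and H3-C3 at 1.26 Å and C9-Cl2 at 2.48 Å at the transition state of the anti elimination path. In the bond orders C9-Cl2 stands at 63% of its change in bond order, and F1-H3 stands at 35% of its change in bond order. C9-Cl2 is further along than H3-C3 at the transition state of the anti elimination path, and the transition state of the anti elimination path is central.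

What lies at the far end of each path? In the calculation the reaction energy in electronic energy between the separate, relaxed molecules of the two sides at ωB97M-V/def2-TZVP//B3LYP-D3(BJ)/ma-def2-SVP (with p functions on hydrogen) in a conductor-like polarizable continuum model of acetonitrile on the anti elimination path, -8.2 kcal/mol, is higher than that on the substitution at a secondary carbon path, -26.4 kcal/mol.

So to the verdict from the common zero. The barrier in electronic energy above the separated molecules at ωB97M-V/def2-TZVP//B3LYP-D3(BJ)/ma-def2-SVP (with p functions on hydrogen) in a conductor-like polarizable continuum model of acetonitrile of the substitution at a secondary carbon path lies 1.7 kcal/mol below that of the anti elimination path. The substitution at a secondary carbon path is favoured over the anti elimination path, of the paths computed. We flag a caution for the colleagues at the board: only a third of the levels tried name the same winner. At the level of the geometries themselves, the barrier in electronic energy above the separated molecules at B3LYP-D3(BJ)/ma-def2-SVP (with p functions on hydrogen) in a conductor-like polarizable continuum model of acetonitrile on the anti elimination path, 12.2 kcal/mol, and that on the substitution at a secondary carbon path, 12.9 kcal/mol, are about the same.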